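`C=C/[CH:6]=[CH:9]\[CH:3]=[CH:7]/[CH2:2]c1ccccn1>>C=C[CH2:6]/[CH:9]=[CH:3]\[CH:7]=[CH:2]\c1ccccn1`

`C=C/[CH:6]=[CH:9]\[CH:3]=[CH:7]/[CH2:2]C1CCC1>>C=C[CH2:6]/[CH:9]=[CH:3]\[CH:7]=[CH:2]\C1CCC1`

Each of the two reactions drawn here, read from left to right, is a [1,5]-sigmatropic hydrogen shift.

The 2-pyridyl member and the cyclobutyl member differ in one group, the one on C2. The 2-pyridyl group is a six-membered ring of five carbons and one nitrogen, attached through the carbon next to that nitrogen; the cyclobutyl group is a four-membered ring of carbons, attached through one of them. The rest of the two reactants is alike: a chain of seven carbons with a terminal double bond, then the double bonds C9-C6 and C7-C3, the three alternating with single bonds, and at the other end C2, a carbon with two hydrogens, one of them H2. In both reactions the H2-C2 bond breaks and the H2-C6 bond forms. Along the chain, C2-C7 rises to a double bond, C3-C9 rises to a double bond, C7-C3 drops to a single bond and C9-C6 drops to a single bond. The varied group thus sits directly on a reacting atom, C2, which gives up H2 and keeps the group. Each product has C6 as a carbon with two hydrogens, one of them the former H2, between the untouched terminal double bond and the new double bonds, with the group on the double-bond carbon C2.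

The two barriers have the same kind of zero: the reactant at its lowest located minimum; both kinds of energy rest on the geometries computed at B3LYP-D3(BJ)/def2-SVP, and the harmonic frequencies are computed there too; the numbers compared are barriers at B3LYP-D3(BJ)/def2-SVP in the gas phase; two barriers that lie 1.0 kcal/mol or less apart count as too close to call; the zero-point-corrected energy is the electronic energy plus the zero-point energy of the harmonic vibrations.

In electronic energy the calculation gives 36.6 kcal/mol for the 2-pyridyl member and 39.7 kcal/mol for the cyclobutyl member; between the two lies a gap of 3.1 kcal/mol, the 2-pyridyl member being the lower.

The 2-pyridyl member's barrier stands at 33.1 kcal/mol and the cyclobutyl member's at 36.2 kcal/mol in the zero-point-corrected energy, a gap of 3.1 kcal/mol with the 2-pyridyl member as the lower.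

From electronic energy to the zero-point-corrected energy the 2-pyridyl member's barrier moves by -3.5 kcal/mol and the cyclobutyl member's by -3.5 kcal/mol; the gap, the cyclobutyl member's barrier less the 2-pyridyl member's, stays at +3.1 kcal/mol: unchanged to the tenth.

Over 243 counted pairs, made of 139 reactions of this class, the median size of a barrier's move is 3.2 kcal/mol, that of a gap's move 0.1 kcal/mol; 0.2 kcal/mol or less is the move of eight gaps in ten; of the 113 pairs whose gap is called in electronic energy, the order in the zero-point-corrected energy is the same in 110, the reverse in none and too close to call in 3; the class's count takes in this pair too.

Turning to a further pair of the class, the gap in electronic energy carries over to the zero-point-corrected energy as it is, within 0.2 kcal/mol in eight cases of ten; a single barrier is another matter: its median move, 3.2 kcal/mol, is at least twice the gap's, 0.1 kcal/mol; the 0.2 kcal/mol comes from the spread of the gaps' moves and says nothing of the error of the harmonic treatment.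

This pair's own move of the gap, 0.0 kcal/mol, lies within the 0.2 kcal/mol that covers eight cases of ten; the order of the two holds, with the 2-pyridyl member the lower in electronic energy as in the zero-point-corrected energy.

How often such an estimate holds was counted on some computed cases of the class; for further cases it may hold less often.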